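`Br[C:3]([CH:5]=[CH2:1])=[CH2:2].Fc1ccccc1C[CH:6]=[O:9]`

I start with the ring. At the saddle point the reacting atoms form a ring of six atoms: C1, C5, C3, C2, C6 and O9. The shape there is exo. Now the step as drawn: `Br[C:3]([CH:5]=[CH2:1])=[CH2:2].Fc1ccccc1C[CH:6]=[O:9]>>Fc1ccccc1C[C@@H:6]1[CH2:2][C:3](Br)=[CH:5][CH2:1][O:9]1`.

I read the left side atom by atom. C3 carries the bromine. C3 is double-bonded to C2, and C5 is double-bonded to C1. In the other molecule, C6 is the carbonyl carbon, double-bonded to O9, and a methylene links it to a fluorinated benzene ring. On the right side, C6 is joined to C2 and O9 is joined to C1. So two bonds form: C2-C6 and C1-O9. C3-C5 rises to a double bond. C2-C3 drops to a single bond. C5-C1 drops to a single bond. C6-O9 drops to a single bond. The bromine stays on C3.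

As drawn, from left to right, this step is a hetero-Diels-Alder reaction of a diene with a heterodienophile.

I fix the geometry now. The saddle point and the minima on both sides were optimised at B3LYP-D3(BJ)/def2-SVP. Every other level is a single point on those structures. What barrier does each level give? What reaction energy does each level give? How far does each barrier stand from the one at the geometry's own level?

I need a convention for the energies: energies are given in electronic energy at B3LYP-D3(BJ)/def2-SVP in the gas phase and a barrier is counted from the separated molecules, unless something else is named. On that footing, the calculation gives a barrier of 18.8 kcal/mol at B3LYP-D3(BJ)/def2-SVP in the gas phase, in electronic energy, above the separated molecules. I take the other levels one functional at a time. The first on my list yields a barrier of 27.3 kcal/mol at B3LYP/def2-SVP//B3LYP-D3(BJ)/def2-SVP in the gas phase, in electronic energy, above the separated molecules. Next I write down a barrier of 19.5 kcal/mol at PBE0-D3(BJ)/def2-TZVP//B3LYP-D3(BJ)/def2-SVP in the gas phase, in electronic energy, above the separated molecules. The third entry is a barrier of 24.7 kcal/mol at M06-2X/def2-TZVP//B3LYP-D3(BJ)/def2-SVP in the gas phase, in electronic energy, above the separated molecules. The list closes with a barrier of 24.7 kcal/mol at ωB97M-V/def2-TZVP//B3LYP-D3(BJ)/def2-SVP in the gas phase, in electronic energy, above the separated molecules.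

Now the two ends of the step, in the same order. The geometry's own level yields a -29.7 kcal/mol reaction energy at B3LYP-D3(BJ)/def2-SVP in the gas phase, in electronic energy, between the separate, relaxed molecules of the two sides. Beside it I put a -23.8 kcal/mol reaction energy at B3LYP/def2-SVP//B3LYP-D3(BJ)/def2-SVP in the gas phase, in electronic energy, between the separate, relaxed molecules of the two sides. The next entry is a -33.5 kcal/mol reaction energy at PBE0-D3(BJ)/def2-TZVP//B3LYP-D3(BJ)/def2-SVP in the gas phase, in electronic energy, between the separate, relaxed molecules of the two sides. Then I note a -30.6 kcal/mol reaction energy at M06-2X/def2-TZVP//B3LYP-D3(BJ)/def2-SVP in the gas phase, in electronic energy, between the separate, relaxed molecules of the two sides. The last entry is a -30.2 kcal/mol reaction energy at ωB97M-V/def2-TZVP//B3LYP-D3(BJ)/def2-SVP in the gas phase, in electronic energy, between the separate, relaxed molecules of the two sides.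

That leaves the shifts in the barrier, and I keep the order once more. With B3LYP-D3(BJ)/def2-SVP as the reference, B3LYP/def2-SVP//B3LYP-D3(BJ)/def2-SVP gives a barrier, counted from the separated molecules, that is 8.5 kcal/mol higher, in electronic energy in the gas phase. I move to the second entry: with B3LYP-D3(BJ)/def2-SVP as the reference, PBE0-D3(BJ)/def2-TZVP//B3LYP-D3(BJ)/def2-SVP moves the barrier, counted from the separated molecules, by no more than 0.7 kcal/mol, in electronic energy in the gas phase: the two values count as about the same. On to the third: with B3LYP-D3(BJ)/def2-SVP as the reference, M06-2X/def2-TZVP//B3LYP-D3(BJ)/def2-SVP gives a barrier, counted from the separated molecules, that is 5.9 kcal/mol higher, in electronic energy in the gas phase. One entry remains: with B3LYP-D3(BJ)/def2-SVP as the reference, ωB97M-V/def2-TZVP//B3LYP-D3(BJ)/def2-SVP gives a barrier, counted from the separated molecules, that is 5.9 kcal/mol higher, in electronic energy in the gas phase.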